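I start with the bonds to be made and broken, read from the drawing: `C[C:8]#[N+:1][N-:2]/[CH:5]=[N:9]/c1ccccc1>>C[c:8]1[n:1][n:2][cH:5][n:9]1-c1ccccc1`. C8-N9 is the new bond. I look for a bond that breaks and I find none: the chain C8, N1, N2, C5, N9 stays linked in that sequence. Its two ends meet. The product has a five-membered ring. The methyl group stays on C8 and the phenyl group stays on N9. On the left, N1 carries a positive formal charge and N2 a negative one. On the right, both formal charges are gone. The drawn multiple bonds have to shift along the chain. N2-C5 rises to a double bond. C5-N9 drops to a single bond. C8-N1 drops from a triple to a double bond. As drawn, from left to right, this step is a ring closure of an N-imidoyl nitrile imine to a 4H-1,2,4-triazole.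

Three things are open. How high is the climb to the saddle point? From which point do I count it? And how far does the number move when I change the level on the same structures?

I fix my terms now: the level is ωB97M-V/def2-TZVP//B3LYP-D3(BJ)/def2-SVP in the gas phase and the energies are given in electronic energy, unless something else is named; a barrier is counted from the reactant at its lowest located minimum. The climb comes out as a barrier of 4.5 kcal/mol in electronic energy above the reactant at its lowest located minimum at ωB97M-V/def2-TZVP//B3LYP-D3(BJ)/def2-SVP in the gas phase.

Now the starting point. There is one molecule here and no partner, so the count has no separated pair to begin from. The minimum at the reactant end of the path is a starting point of its own. The same saddle point has a barrier of 4.5 kcal/mol in electronic energy above the minimum at the reactant end of the path at ωB97M-V/def2-TZVP//B3LYP-D3(BJ)/def2-SVP in the gas phase.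

Next I keep the structures and swap the level. The barrier in electronic energy above the reactant at its lowest located minimum in the gas phase, always with the saddle point and the minima on both sides as optimised at B3LYP-D3(BJ)/def2-SVP, comes to 6.0 kcal/mol at B3LYP-D3(BJ)/def2-SVP, 4.8 kcal/mol at B3LYP-D3(BJ)/6-31G(d), 6.2 kcal/mol at M06-2X/6-311+G(d,p) and 4.5 kcal/mol at ωB97M-V/def2-TZVP. I take the shifts one at a time, each against the level of the geometry. Going from B3LYP-D3(BJ)/def2-SVP to B3LYP-D3(BJ)/6-31G(d)//B3LYP-D3(BJ)/def2-SVP, in electronic energy in the gas phase, lowers the barrier, counted from the reactant at its lowest located minimum, by 1.2 kcal/mol. Going from B3LYP-D3(BJ)/def2-SVP to M06-2X/6-311+G(d,p)//B3LYP-D3(BJ)/def2-SVP, in electronic energy in the gas phase, moves the barrier, counted from the reactant at its lowest located minimum, by 0.2 kcal/mol, which counts as about the same.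

That leaves the place where the step leads. I note a reaction energy of -49.5 kcal/mol in electronic energy between the minima at the two ends of the path at B3LYP-D3(BJ)/def2-SVP in the gas phase. The step ends with a reaction energy of -57.3 kcal/mol in electronic energy between the minima at the two ends of the path at ωB97M-V/def2-TZVP//B3LYP-D3(BJ)/def2-SVP in the gas phase.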